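The bonds that have to be made and broken, named by their atom labels, are those of `C1C[C:2](=[CH2:7])[C:3]1=[CH2:4].C[CH:6]=[S:5]>>C[C@H:6]1[CH2:4][C:3]2=[C:2](CC2)[CH2:7][S:5]1`. The step drawn here, read from left to right, is a hetero-Diels-Alder reaction of a diene with a thiocarbonyl compound.

The left side holds two molecules. The first, `[CH2:4]=[C:3]1CC[C:2]1=[CH2:7]`, is a four-membered carbocycle with a methylene group on each of two adjacent ring carbons: C7 is double-bonded to C2 and C4 to C3, and C2 and C3 are joined by a single bond. The second, `C[CH:6]=[S:5]`, is a thioaldehyde with its carbon-sulfur double bond between C6 and S5; C6 carries the methyl group and one hydrogen. The right side holds one molecule, `C[C@H:6]1[CH2:4][C:3]2=[C:2](CC2)[CH2:7][S:5]1`, a bicycle in which a six-membered ring containing S5 shares the C2-C3 edge with the four-membered ring. Two bonds are new: C4-C6 and C7-S5. No bond is gone outright. C6-S5 drops to a single bond, as do C4-C3 and C2-C7, and C3-C2 rises to a double bond. C6 is a stereocentre in the product, drawn as one configuration.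

Everything here is at B3LYP-D3(BJ)/def2-SVP in the gas phase, the geometries and harmonic frequencies too; for both reaction energies the reactant side's energy is taken off the product side's: a difference between the separate, relaxed molecules of the two sides; the class is one in which two molecules become one; 298.15 K, every species an ideal gas at 1 atm; the entropy term means minus the temperature times the entropy of the product side less that of the reactant side, so lost entropy shows as a plus. In electronic energy the reaction energy is -40.7 kcal/mol, in free energy -22.4 kcal/mol: this step's correction comes to +18.3 kcal/mol. The entropy term, taken alone, is +14.6 kcal/mol: joining two molecules into one turns translation and rotation into vibration; what is left of the correction, +3.7 kcal/mol, is zero-point energy and thermal enthalpy. For the 30,148 computed steps of whatever class in which two molecules become one, the largest with 28 non-hydrogen atoms, the corrections centre on a median of +18.1 kcal/mol, with four in five between +16.0 kcal/mol and +19.8 kcal/mol; where no class is known, the rule by the count of molecules serves: add 18.1 kcal/mol to the electronic reaction energy and keep a margin of 2.1 kcal/mol. That margin comes from the classes counted, most of them cycloadditions, and does not hold for every class: many steps that join two molecules add only about 15 kcal/mol. +17.9 kcal/mol is the median correction of 160 counted steps of this one class; four in five of them lie from +16.9 kcal/mol to +18.9 kcal/mol; the step told here stands inside that range. To estimate the reaction energy in free energy of a further step of this class, add 17.9 kcal/mol to its electronic reaction energy and allow a margin of 1.0 kcal/mol, and at least four in five of the counted corrections lie that near the median; the two margins come from how far the corrections scatter; the error of the level itself is in neither. For this step the estimate by the count of molecules is -22.6 kcal/mol, the computed value -22.4 kcal/mol: 0.2 kcal/mol away, inside the count's margin of 2.1 kcal/mol. By the class's median, -40.7 kcal/mol plus 17.9 kcal/mol, the estimate for this step is -22.8 kcal/mol: a gap of 0.4 kcal/mol to the computed -22.4 kcal/mol, inside the class's margin of 1.0 kcal/mol; on this step the rule by the count of molecules is the closer of the two.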